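What does a first look at `CCC` and `N/C=C/N` suggest? The forecaster pictured two hydrogen atoms handed over at once inside a ring of six atoms. It reasoned that the hydrogens would sit as roughly neutral atoms between two carbons each. The forecaster thought that no ions or radicals would appear, so the cost should come from four partial bonds set against whatever the cyclic arrangement gives back.

What do the drawn structures themselves say? The labelled reaction is `C[CH2:5][CH3:8].N/[CH:9]=[CH:1]/N>>C[CH:5]=[CH2:8].N[CH2:9][CH2:1]N`. In the reactants H5 is bonded to C5 and H8 to C8, and C1 and C9 share a double bond, each carrying an amino group. In the products C5-H5 breaks and C8-H8 breaks, while H5-C1 forms and H8-C9 forms. C5-C8 rises to a double bond, and C1-C9 drops to a single bond. The six reacting atoms make up the ring.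

How high did the forecaster put the barrier? The forecaster argued that the alkane would offer no weak bond and that the double bond of the partner would have to be given up in the same motion. It reasoned that a secondary carbon-hydrogen bond should be somewhat weaker than a primary one, and that the methyl group would help the developing double bond. The forecaster thought the amino groups would help the uptake of hydrogen, but that they would also stabilise the reactant alkene. The barrier was therefore expected to stay high.

And the geometry? Both breaking bonds were expected to be stretched beyond their normal length without being broken. The forecaster reasoned that C5-H5 should be slightly more stretched than C8-H8, since it judged the secondary carbon better able to bear the developing radical and double-bond character. A central transition state was expected.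

What must be known to test this? To begin with, the four distances in the ring. The calculation gives H5-C1 at 1.45 Å and H8-C9 at 1.29 Å and C5-H5 at 1.30 Å and C8-H8 at 1.50 Å at the transition state. On the two breaking bonds: C8-H8 at the transition state, 1.50 Å, is longer than C5-H5, 1.30 Å. The forecaster's guess that C5-H5 would be the more stretched of the two did not hold. On the two forming bonds: H5-C1 at the transition state, 1.45 Å, is longer than H8-C9, 1.29 Å.

Distances alone do not say what share of its change a bond has made, and for that a definition is needed: the charges are IAO charges and the bond orders are of Wiberg's kind, in the IAO basis, at B3LYP-D3(BJ)/def2-SVP on the data set's geometries. For the hydrogen H5: C5-H5 has made 43% of its change in bond order at the transition state, and H5-C1 has made 42% of its change in bond order. For the hydrogen H8: C8-H8 has made 60% of its change in bond order, and H8-C9 has made 59% of its change in bond order. One ranking is given by the calculation: H8-C9 is further along than C5-H5 at the transition state. Over the ring as a whole, on average the four forming and breaking bonds stand at 51% of their change in bond order at the transition state. The two carbon-carbon bonds of the ring appear as C5-C8 with a bond order of 1.32 and C1-C9 with a bond order of 1.25. Do the hydrogens carry charge? The calculation gives a charge of 0.11 e on H5 and a charge of 0.13 e on H8.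

Now the energies, and with them the question of what they refer to: the level is B3LYP-D3/TZVP in the gas phase and the energies are given in electronic energy, unless something else is named; a barrier is counted from the separate reactants, each as the data set optimised it on its own. The saddle point and the energies, at B3LYP-D3/TZVP, come from the RGD1 data set, which assigned the saddle point to this reaction with a trained classifier and reports no path followed from it at a DFT level; ours, on the data set's geometries, are the bond orders and charges, at B3LYP-D3(BJ)/def2-SVP. The calculation gives a barrier of 47.3 kcal/mol in electronic energy at B3LYP-D3/TZVP in the gas phase (above the separate reactants, each as the data set optimised it on its own). How do the two sides compare? The calculation gives a reaction energy of 1.2 kcal/mol in electronic energy at B3LYP-D3/TZVP in the gas phase (between the molecules of the two sides, each as the data set optimised it on its own). For the way back it gives a reverse barrier in electronic energy at B3LYP-D3/TZVP in the gas phase (above the separate products, each as the data set optimised it on its own) that comes to 46.2 kcal/mol.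

That leaves the verdicts, item by item. On the barrier: the blind forecast of 52.0 kcal/mol for the barrier in electronic energy at B3LYP-D3/TZVP in the gas phase (above the separate reactants, each as the data set optimised it on its own) came out 4.7 kcal/mol too high. On the bond at the secondary carbon: the blind forecast of 1.40 Å for C5-H5 at the transition state came out 0.10 Å too long, which counts as a hit. On the bond at the terminal carbon: the forecast of 1.37 Å for C8-H8 came out 0.13 Å too short, which counts as a hit. On the look of the saddle point: the blind forecast that the transition state would be central holds: this is a central transition state. A second calculation, at the more reliable ωB97M-V/def2-TZVP//B3LYP-D3(BJ)/def2-SVP and with each molecule at its lowest located minimum, gives this step a forward barrier of 56.5 kcal/mol.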